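`FC(F)(F)OC[C@:9]1([F:4])[N:6]=[N:5]1`

The bonds to look at are C9-N6 and C9-N5, in this reaction: `FC(F)(F)OC[C@:9]1([F:4])[N:6]=[N:5]1>>FC(F)(F)OC[C:9][F:4].[N:6]#[N:5]`. The step drawn here, read from left to right, is a loss of dinitrogen from a diazirine to a carbene. On the left stands a single molecule, a small ring compound with a side chain. Its ring is three-membered, made of one carbon and two nitrogens. In the labels, C9 is the ring carbon, and N6 and N5 are the two nitrogens, joined to each other by a double bond. C9-N6 and C9-N5 are single bonds in this drawing, and both break in the step. No new bond appears between atoms that are apart on the left. The two nitrogens appear on the right as one molecule of dinitrogen, where N6-N5 is drawn as a triple bond. The other molecule on the right is the carbene. Its carbene carbon is C9, which has two neighbours as drawn, F4 and a methylene carbon, where the ring compound gives it four. That methylene carbon is bonded to an oxygen, and the oxygen carries a trifluoromethyl group. Electronic energies in the gas phase are used throughout; each reaction energy is taken between the separate, relaxed molecules of the two sides; both levels are run on one set of geometries, from B3LYP-D3(BJ)/def2-SVP. This step's reaction energy is 12.1 kcal/mol at B3LYP-D3(BJ)/def2-SVP and 5.8 kcal/mol at ωB97M-V/def2-TZVP: the reaction energy shifts by -6.3 kcal/mol. For this class (107 counted steps), the median shift is -6.2 kcal/mol and eight of ten fall between -6.8 kcal/mol and -5.3 kcal/mol; this step, one of those counted, lies inside that span. With a further step of this class in hand, its reaction energy at B3LYP-D3(BJ)/def2-SVP less 6.2 kcal/mol stands for the one at ωB97M-V/def2-TZVP, with a margin of 0.9 kcal/mol, that span's farthest reach from its median; the margin is on the shift between the two levels alone, not on how accurate either level is. For this step the rule yields 12.1 kcal/mol less 6.2 kcal/mol, that is 5.9 kcal/mol, where ωB97M-V/def2-TZVP gives 5.8 kcal/mol, a gap of 0.1 kcal/mol, inside the margin.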